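`N#C[C@H:9]1C[CH2:6][NH:8]1`

What has to happen to the bonds? C6-H6 breaks, C9-H9 breaks, and H9-H6 forms as a new bond, so that a molecule of hydrogen leaves. The whole step is `N#C[C@H:9]1C[CH2:6][NH:8]1>>[H][H].[N-]=C=[C:9]1C[CH+:6][NH:8]1`. The reactant `N#C[C@H:9]1C[CH2:6][NH:8]1` is a ring of four atoms in which N8 joins C6 and C9; C9 carries H9 and the cyano group, C6 carries H6. The products are `[H][H]` and `[N-]=C=[C:9]1C[CH+:6][NH:8]1`, the second drawn with a positive formal charge on C6 and a negative one on the terminal nitrogen. At the saddle point the reacting atoms form a ring of five atoms.

What must be known before any energy can be quoted? One has to know where the geometries come from. The saddle point and the minima on both sides of it were optimised at B3LYP-D3(BJ)/def2-SVP in the gas phase. Every other level enters only as a single point on those structures. One also has to know what kind of energy is meant and from where it is counted. The convention is this: unless something else is named, an energy here is an electronic energy at B3LYP-D3(BJ)/def2-SVP in the gas phase, and a barrier is counted from the minimum at the reactant end of the path.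

Two questions are then open. How much does the barrier of this one step move when the level is changed? And which way does it move?

Take the two other levels in turn. For one of them the calculation gives a clear statement: set against B3LYP-D3(BJ)/def2-SVP, M06-2X/def2-TZVP//B3LYP-D3(BJ)/def2-SVP raises the barrier, counted from the minimum at the reactant end of the path, by 7.5 kcal/mol, both in electronic energy in the gas phase. And what of the other one? There the calculation says that, set against B3LYP-D3(BJ)/def2-SVP, ωB97M-V/def2-TZVP//B3LYP-D3(BJ)/def2-SVP raises the barrier, counted from the minimum at the reactant end of the path, by 7.3 kcal/mol, both in electronic energy in the gas phase.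

A shift alone leaves the sceptic asking how high the barrier itself stands at each level. The calculation finds that, with the saddle point and the minima on both sides kept as optimised at B3LYP-D3(BJ)/def2-SVP, the barrier in electronic energy above the minimum at the reactant end of the path in the gas phase comes to 70.7 kcal/mol at B3LYP-D3(BJ)/def2-SVP, 78.2 kcal/mol at M06-2X/def2-TZVP and 78.0 kcal/mol at ωB97M-V/def2-TZVP.

What remains to be asked is the energy between the two ends of the path, taken in the same order of levels. At the geometry's own level the calculation gives a reaction energy of 58.3 kcal/mol in electronic energy between the minima at the two ends of the path at B3LYP-D3(BJ)/def2-SVP in the gas phase. Next it gives a reaction energy of 63.6 kcal/mol in electronic energy between the minima at the two ends of the path at M06-2X/def2-TZVP//B3LYP-D3(BJ)/def2-SVP in the gas phase. Finally it gives a reaction energy of 66.0 kcal/mol in electronic energy between the minima at the two ends of the path at ωB97M-V/def2-TZVP//B3LYP-D3(BJ)/def2-SVP in the gas phase.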